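`Br[C:5]#[N+:7][O-:8].CC(=O)[C:4]1=[CH:9]C(=O)C=CC1=O>>CC(=O)[C@@:4]12C(=O)C=CC(=O)[C@@H:9]1[O:8][N:7]=[C:5]2Br`

`Br[C:5]#[N+:7][O-:8].O=C1C=CC(=O)[CH:9]=[C:4]1Cl>>O=C1C=CC(=O)[C@H:9]2[O:8][N:7]=[C:5](Br)[C@@:4]12Cl`

Read from left to right, both reactions drawn here are of one class: each is a 1,3-dipolar cycloaddition of a nitrile oxide to an alkene.

The acetyl member and the chloro member share one dipole, a nitrile oxide with the chain bromine, C5, N7, O8: C5 carries the bromine and is triply bonded to N7, which bears a positive formal charge, and O8 bears a negative one. Each alkene partner is a quinone, a six-membered carbon ring with two ketone carbonyl groups and two ring double bonds. The reacting double bond is C4-C9, and both of its carbons stand next to a ring carbonyl carbon. C9 carries a hydrogen. In both reactions two bonds form, C5-C4 and O8-C9, and no bond breaks. C5-N7 drops to a double bond, and C4-C9 drops to a single bond. The changed group sits on C4, an atom that gains a bond, and next to C9, the atom that takes up O8. In the acetyl member, C4 carries an acetyl group, joined through its carbonyl carbon; in the chloro member, C4 carries a chlorine atom. Each product is a fused bicycle: a new five-membered ring of C4, C5, N7, O8 and C9 shares the C4-C9 edge with the six-membered ring. C5 keeps its bromine and is double-bonded to N7, C9 keeps its hydrogen, and the changed group stays on C4.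

The zero of both barriers is the separated molecules; the energies at both levels rest on the geometries optimised at B3LYP-D3(BJ)/def2-SVP; the kind of energy and the medium stay the same throughout: electronic energy, in the gas phase; gaps of 1.0 kcal/mol or less are left uncalled. The acetyl member comes to a barrier of 9.5 kcal/mol at M06-2X/def2-TZVP, the chloro member to one of 14.0 kcal/mol: the two lie 4.5 kcal/mol apart, and the acetyl member has the lower barrier. The acetyl member's barrier stands at 5.6 kcal/mol and the chloro member's at 10.0 kcal/mol at ωB97M-V/def2-TZVP; the acetyl member's is the lower by 4.4 kcal/mol. The barriers move by -3.9 kcal/mol for the acetyl member and by -4.0 kcal/mol for the chloro member between M06-2X/def2-TZVP and ωB97M-V/def2-TZVP; with its sign, as the chloro member's barrier less the acetyl member's, the gap reads +4.5 kcal/mol and then +4.4 kcal/mol: a move of 0.1 kcal/mol. Across 865 counted pairs of 961 reactions in this class, 3.1 kcal/mol is the median size of a barrier's move and 0.2 kcal/mol that of a gap's; eight of ten gaps move by 0.6 kcal/mol or less; 479 of the pairs have a gap that is called at M06-2X/def2-TZVP: at ωB97M-V/def2-TZVP the order is kept in 462 of these, turned round in none and too close to call in 17; this pair is one of those counted. For a further pair of this class, take the gap at M06-2X/def2-TZVP as the estimate of the gap at ωB97M-V/def2-TZVP, usually to within 0.6 kcal/mol; a single barrier is another matter: its median move, 3.1 kcal/mol, is at least twice the gap's, 0.2 kcal/mol; none of these numbers says how accurate either level is. This pair's gap moves by 0.1 kcal/mol, within the 0.6 kcal/mol that eight of ten keep; the pair's order holds: the acetyl member has the lower barrier at M06-2X/def2-TZVP and at ωB97M-V/def2-TZVP.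

How often such an estimate holds was counted on some computed cases of the class; for further cases it may hold less often.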